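Student: how do I judge, from the drawings alone, what this fragmentation costs and where its saddle point sits?

Here is the problem as it is set. The reaction is `C=[C:3](O)[N:7](C)[C:1](=O)[OH:8]>>C[N:7]=[C:1]=O.C=[C:3](O)[OH:8]`. How high is the barrier, and is the transition state early, central or late? On the convention, energies are given in electronic energy at B3LYP-D3/TZVP in the gas phase, unless something else is named, and a barrier is counted from the reactant as the data set optimised it on its own. The energies are the RGD1 data set's own, at B3LYP-D3/TZVP; the set assigned the saddle point to this reaction with a trained classifier and reports no path followed from it at a DFT level; bond orders and charges are ours, at B3LYP-D3(BJ)/def2-SVP on the data set's geometries.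

Let us read the drawings. In the reactant, N7 holds three carbon atoms: a methyl group, the alkene carbon C3, and the acid carbon C1. C3 also holds a hydroxyl group and a terminal methylene group. C1 holds a carbonyl oxygen and the hydroxyl oxygen O8. On the product side there are two molecules, `C[N:7]=[C:1]=O` and `C=[C:3](O)[OH:8]`. Comparing the two drawings gives the list of changes. C3-O8 forms. N7-C3 breaks. C1-O8 breaks. N7-C1 rises to a double bond. O8 keeps its hydrogen in both drawings, so the whole hydroxyl group changes its carbon partner. The four atoms C1, N7, C3 and O8 are joined in a ring of four at the saddle point.

Now the height. The forecaster reasoned that a ring of four atoms should overlap poorly and should be costly. It also reasoned that the hydroxyl group on C3 should steady positive charge building at that carbon. The forecaster argued that the nitrogen lone pair and the carbonyl oxygen should make the departing fragment a good leaving group, so that the cost should be reduced. For this step the calculation gives a barrier of 74.6 kcal/mol in electronic energy at B3LYP-D3/TZVP in the gas phase (above the reactant as the data set optimised it on its own). On that height, the blind forecast of 42.0 kcal/mol for the barrier in electronic energy at B3LYP-D3/TZVP in the gas phase (above the reactant as the data set optimised it on its own) came out 32.6 kcal/mol too low.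

The other side of the hill needs two further numbers. The calculation gives a reaction energy of 25.1 kcal/mol in electronic energy at B3LYP-D3/TZVP in the gas phase (between the molecules of the two sides, each as the data set optimised it on its own). For the way back it gives a reverse barrier of 49.5 kcal/mol in electronic energy at B3LYP-D3/TZVP in the gas phase (above the separate products, each as the data set optimised it on its own).

Next, the geometry of the ring. The forecaster expected both breaking bonds to be stretched considerably at the saddle point. It thought that C1-O8 should be elongated with help from the emerging cumulated system. The forecaster expected N7-C3 to be the longer of the two, because it should have to break at a trigonal carbon. The saddle point shows lengths of 1.75 Å for C3-O8 and 1.94 Å for N7-C3 and 1.55 Å for C1-O8 at the transition state. For the nitrogen-carbon bond, the forecast of 1.95 Å for N7-C3 came out 0.01 Å too long, which counts as a hit. For the carbon-oxygen bond that breaks, the forecast of 1.85 Å for C1-O8 came out 0.30 Å too long.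

Finally, how far has each bond come? A word on the measure: the bond orders are of Wiberg's kind, in the IAO basis and the charges are IAO charges, at B3LYP-D3(BJ)/def2-SVP on the data set's geometries. On the two breaking bonds, the bond order of C1-O8 at the transition state, 0.67, is larger than that of N7-C3, 0.40, and at the transition state, C1-O8 is less advanced than N7-C3. In shares of the change, N7-C3 has made 62% of its change in bond order at the transition state, and C1-O8 has made 35% of its change in bond order. For the new bond, C3-O8 has made 47% of its change in bond order. The bond that stays in the ring shows a bond order of 1.41 for N7-C1. Over the ring, the three forming and breaking bonds have made 48% of their change in bond order on average, and the saddle point is central.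

In short: a barrier of 74.6 kcal/mol in electronic energy at B3LYP-D3/TZVP in the gas phase (above the reactant as the data set optimised it on its own); a central transition state.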